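The structures of `C[C:5](=O)[O:3]/[C:2](C)=[CH:6]\[C:7](C1OCCO1)=[O:8]>>C[C:5](=O)[O:8]/[C:7](C1OCCO1)=[CH:6]\[C:2](C)=[O:3]` place an acetyl group on O3: its carbonyl carbon C5 bears a methyl group and a doubly bonded oxygen, and its single bond to O3 is the link to the rest of the molecule. O3 sits on C2, which bears a second methyl group and is double-bonded to C6. C6 carries one hydrogen and is joined to C7, the carbonyl carbon of a ketone whose oxygen is O8. The other substituent on C7 is a dioxolane ring, attached through the ring carbon that lies between the two ring oxygens. This ring has five atoms, two of them oxygen. In the reaction the acetyl group passes from one oxygen to the other: the new bond O8-C5 forms, and O3-C5 breaks. In the same step C2-O3 rises to a double bond and O8-C7 drops to a single bond, and C7-C6 rises to a double bond and C6-C2 drops to a single bond. What is new in the product is a methyl ketone at C2, with O3 as its carbonyl oxygen, and an acetyl group on O8, which now links it to the carbon-carbon double bond at C7. The numbers of 35 reactions of our own computing, each, as drawn, a 1,5-shift of an acyl group between the two oxygens of an enol ester of a 1,3-dicarbonyl compound, stand together on a card (a summary in numbers, counted over reactions of one class) of this reaction's class; these reactions all start from an enol formate, acetate or other ester formed at the acetyl group of a 1,3-diketone, or an enol acetate formed at the formyl group of a 3-oxoaldehyde; their size: 14 to 23 non-hydrogen atoms in all. The setting: electronic energy, ωB97M-V/def2-TZVP//B3LYP-D3(BJ)/def2-SVP, the gas phase; a barrier is measured from the minimum at the reactant end of the path. On the card the middle eight tenths of the barriers run from 12.4 kcal/mol to 16.6 kcal/mol, around a median of 14.5 kcal/mol. The card checks itself: one member is left out and estimated by the median of the rest, and so each in turn; the mean miss is 1.1 kcal/mol, and 77% of the members are met within two kcal/mol. This reaction's own estimate, made without it, is 14.5 kcal/mol. 14.6 kcal/mol is the barrier from this reaction's own calculation. Against the card's middle eight tenths this barrier lies inside the span. By 0.1 kcal/mol the estimate is too low: a miss smaller than the card's mean error, 1.1 kcal/mol. At the saddle point, eight of ten of the card's reactions show O8-C5 at 1.67 Å to 1.78 Å; estimate 1.75 Å, calculation 1.75 Å; eight of ten of the card's reactions show O3-C5 at 1.68 Å to 1.80 Å; estimate 1.76 Å, calculation 1.74 Å.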